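What can be read off the drawing before any number is asked for? The reactant `N=[C:2]=[CH:3][CH:5]=[CH2:9]` is a chain of five heavy atoms. Nitrogen, bearing one hydrogen, is doubly bonded to C2. C2 is doubly bonded to C3 as well and carries no hydrogen. C3 and C5 each carry one hydrogen and are joined by a single bond, and C5 is doubly bonded to the methylene end C9. The product `[H]/N=[C:2]1\[CH:3]=[CH:5][CH2:9]1` is a ring of four carbons with the imine nitrogen outside the ring on C2.

Which bonds must change to get there? C9-C2 forms, and it is the only new bond. C3-C2 drops to a single bond, C3-C5 rises to a double bond, and C5-C9 drops to a single bond. The drawing shows no bond that is lost outright. At the transition state the reacting atoms form a ring of four atoms.

What would one expect from this alone? The forecaster reasoned that C2 could offer the second of its two double bonds to the new bond, so that only the methylene end would have to rotate and swing in. It thought that this should make the closure cheaper than that of a plain diene, yet dearer than additions to a cumulated carbon would be. The forecaster judged that the two ends would still have to come together over a long distance while the step should release energy, and it concluded that the transition state should sit midway. The forecaster pictured the closing of the bond and the rotation of C9 as one smooth motion, so the path should show no plateau.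

Before anything is weighed, two conventions have to be known. On energies: unless something else is named, an energy here is an electronic energy at B3LYP-D3(BJ)/def2-SVP in the gas phase, and a barrier is counted from the minimum at the reactant end of the path. On bonds, by bond order is meant the Wiberg bond order in the IAO basis.

Where do C9 and C2 stand near the start of the stretch, and what has been paid there? In the calculation, at 6% of the stretch of the path in which the bonds change the electronic energy at B3LYP-D3(BJ)/def2-SVP in the gas phase is 22.2 kcal/mol above the minimum at the reactant end of the path, with C9-C2 at 2.38 Å (bond order 0.15).

How high is the top? The path's own summit is a barrier in electronic energy above the minimum at the reactant end of the path at B3LYP-D3(BJ)/def2-SVP in the gas phase that comes to 36.3 kcal/mol. A second functional on the same geometry has a barrier in electronic energy above the minimum at the reactant end of the path at ωB97M-V/def2-TZVP//B3LYP-D3(BJ)/def2-SVP in the gas phase that comes to 36.2 kcal/mol. On the height, then, the blind forecast of 27.0 kcal/mol for the barrier in electronic energy above the minimum at the reactant end of the path at B3LYP-D3(BJ)/def2-SVP in the gas phase was 9.3 kcal/mol too low.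

Where along the stretch does that summit lie? By the computed path, the transition state comes at 44% of the stretch of the path in which the bonds change. The blind forecast that the transition state would be central holds: judged by how far the bond changes have come, the transition state is central.

What remains to be looked at is the ring bond near the product end. There, at 97% of the stretch of the path in which the bonds change the electronic energy at B3LYP-D3(BJ)/def2-SVP in the gas phase is 11.2 kcal/mol above the minimum at the reactant end of the path, with C9-C2 at 1.70 Å (bond order 0.90).

Is there any pause between these points? Regarding the course of the path, the blind forecast that the path would run in one stage holds: along the path the bonds change in one stage.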